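I start from the ring in which the bonds change: at the saddle point of `CC(C)(C)[C:7]#[C:9][CH2:5][S:2][CH:6]=[CH2:4]>>CC(C)(C)[C:7]([CH2:4][CH:6]=[S:2])=[C:9]=[CH2:5]`, the reacting atoms C4, C6, S2, C5, C9 and C7 form a ring of six atoms.

As drawn, from left to right, this step is a propargyl Claisen-type [3,3]-sigmatropic rearrangement to an allene.

Now I read the structures. In the reactant, S2 is bonded to C5 and to C6. C6 is double-bonded to the methylene end C4. C5 is attached to C9, and C9 is triple-bonded to C7, which carries the tert-butyl group. I commit to the bookkeeping. C4-C7 forms. S2-C5 breaks. C6-S2 rises to a double bond. C4-C6 drops to a single bond. C5-C9 rises to a double bond. C9-C7 is triple in the reactant and double in the product.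

Three questions stay open. How high is the barrier? What reaction energy comes with it? How far do these numbers differ from level to level?

I take the saddle point and the minima on both sides as optimised at B3LYP-D3(BJ)/def2-SVP. Every other level is a single point on those geometries.

Here the level is B3LYP-D3(BJ)/def2-SVP in the gas phase, energies are told in electronic energy and a barrier is measured from the reactant at its lowest located minimum, save where something else is named.

I begin at the geometry's own level. For the climb to the saddle point, the calculation gives a 22.0 kcal/mol barrier at B3LYP-D3(BJ)/def2-SVP in the gas phase, in electronic energy, above the reactant at its lowest located minimum. For the whole step, I write down a reaction energy of -6.5 kcal/mol at B3LYP-D3(BJ)/def2-SVP in the gas phase, in electronic energy, between the reactant and the product, each at its lowest located minimum.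

Next I keep the basis set and take away the dispersion term. The climb then comes out as a 26.1 kcal/mol barrier at B3LYP/def2-SVP//B3LYP-D3(BJ)/def2-SVP in the gas phase, in electronic energy, above the reactant at its lowest located minimum. The two ends of the step are separated by a reaction energy of -2.9 kcal/mol at B3LYP/def2-SVP//B3LYP-D3(BJ)/def2-SVP in the gas phase, in electronic energy, between the reactant and the product, each at its lowest located minimum. I note the size of the term itself. At B3LYP-D3(BJ)/def2-SVP, in electronic energy, the D3(BJ) dispersion term lowers the barrier, counted from the reactant at its lowest located minimum, by 4.1 kcal/mol.

Now I change the functional and the basis set in one move. The single point at this last level yields a 24.3 kcal/mol barrier at M06-2X/6-31G(d)//B3LYP-D3(BJ)/def2-SVP in the gas phase, in electronic energy, above the reactant at its lowest located minimum. For the two ends, I have a reaction energy of -5.2 kcal/mol at M06-2X/6-31G(d)//B3LYP-D3(BJ)/def2-SVP in the gas phase, in electronic energy, between the reactant and the product, each at its lowest located minimum. One shift remains to write down against the geometry's own level. From B3LYP-D3(BJ)/def2-SVP to M06-2X/6-31G(d)//B3LYP-D3(BJ)/def2-SVP the barrier, counted from the reactant at its lowest located minimum, rises by 2.3 kcal/mol; both barriers are in electronic energy in the gas phase.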